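`COC(OC)[C:9]#[N+:6][S-:3].C[C:2]#[C:4]C(F)(F)F`

Start with what sits on the reacting carbons. The alkyne `C[C:2]#[C:4]C(F)(F)F` is the same in every member: C2 carries a methyl group and C4 carries a trifluoromethyl group. The other partner is a nitrile sulfide, and only the group on its carbon, C9, changes. Take `COC(OC)[C:9]#[N+:6][S-:3].C[C:2]#[C:4]C(F)(F)F>>COC(OC)[c:9]1[n:6][s:3][c:2](C)[c:4]1C(F)(F)F` as the example. The two new bonds are C9-C4 and S3-C2. The product carries a five-membered ring of three carbons, one nitrogen and one sulfur, and the varied group ends up on the ring carbon beside the one holding the trifluoromethyl group.

Now the four partners. In `COC([C:9]#[N+:6][S-:3])OC` the carbon on C9 bears two methoxy groups and a hydrogen. `CCC[C:9]#[N+:6][S-:3]` has a plain propyl chain on C9. In `COC(=O)C[C:9]#[N+:6][S-:3]` a methylene group stands on C9, and the ester group hangs on that methylene. `Fc1c(F)c(F)c([C:9]#[N+:6][S-:3])c(F)c1F` has a benzene ring on C9, with fluorine on all five remaining ring positions. Three members therefore join C9 through a carbon with four single bonds, and one joins it through a ring carbon.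

From the structures one would expect the group on C9 to matter through its pull on electrons and through its place beside the forming C9-C4 bond. The forecaster reasoned that the filled orbital of the nitrile sulfide would feed the empty orbital of the alkyne. It expected the donating propyl chain to give the lowest barrier. The forecaster judged that the ester would drain a little electron density and that this member should stay close behind propyl. The dimethoxymethyl group should drain electrons harder and should press on the trifluoromethyl group, and it was expected third. The forecaster argued that the pentafluorophenyl group would give the highest barrier because it would withdraw electrons and lose conjugation and have to turn near the trifluoromethyl group.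

All energies from here on share one footing: barriers are counted from the separated molecules; unless something else is named they are given in electronic energy, in the gas phase, at ωB97M-V/def2-TZVP//B3LYP-D3(BJ)/def2-SVP. Turning to the barriers, the blind forecast that the barriers would rise in the order the propyl member, the (methoxycarbonyl)methyl member, the dimethoxymethyl member and the pentafluorophenyl member stays open: the calculation does not settle it: in rising order of the barrier in electronic energy above the separated molecules at ωB97M-V/def2-TZVP//B3LYP-D3(BJ)/def2-SVP in the gas phase: the pentafluorophenyl member, 7.0 kcal/mol, and the (methoxycarbonyl)methyl member, 7.7 kcal/mol, and the dimethoxymethyl member, 7.7 kcal/mol, and the propyl member, 7.9 kcal/mol, about the same. Across the members the calculation gives a range of 0.9 kcal/mol between the lowest and the highest value of the barrier in electronic energy above the separated molecules at ωB97M-V/def2-TZVP//B3LYP-D3(BJ)/def2-SVP in the gas phase in the series.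

What does the reaction energy do from member to member? In rising order of the reaction energy in electronic energy between the separate, relaxed molecules of the two sides at ωB97M-V/def2-TZVP//B3LYP-D3(BJ)/def2-SVP in the gas phase: the (methoxycarbonyl)methyl member, -91.7 kcal/mol, and the pentafluorophenyl member, -91.0 kcal/mol, and the dimethoxymethyl member, -90.9 kcal/mol, about the same; the propyl member, -87.6 kcal/mol.

Next comes the transition state itself, and for its bonds and atoms, by bond order is meant the Wiberg bond order in the IAO basis, by charge the IAO charge, at B3LYP-D3(BJ)/def2-SVP. How far have the new bonds come? The transition state is early in all four members. The two forming bonds have made 17% of their change in bond order on average at the transition state of the dimethoxymethyl member, and the two forming bonds have made 18% of their change in bond order on average at the transition state of the propyl member. Likewise the two forming bonds have made 18% of their change in bond order on average at the transition state of the (methoxycarbonyl)methyl member, and the two forming bonds have made 18% of their change in bond order on average at the transition state of the pentafluorophenyl member.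

How evenly do the bonds change? The calculation has a synchronicity of 0.96 at the transition state of the dimethoxymethyl member and a synchronicity of 0.93 at the transition state of the propyl member. Beside these stand a synchronicity of 0.94 at the transition state of the (methoxycarbonyl)methyl member and a synchronicity of 0.92 at the transition state of the pentafluorophenyl member. For the fluorinated ring in particular, at the transition state of the pentafluorophenyl member, S3-C2 and C9-C4 are about equally far along.

Last, the sulfur, the atom at the far end of the partner from the varied group: in rising order of the charge on S3 at the transition state: the propyl member, 0.00 e, and the (methoxycarbonyl)methyl member, 0.02 e, and the dimethoxymethyl member, 0.02 e, about the same; the pentafluorophenyl member, 0.06 e.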